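Which bonds have to be made and broken in `CC(C)[C:5]([CH:3]=[CH2:7])=[N+:4]=[N-:1]>>CC(C)[C:5]1=[CH:3][CH2:7][N:1]=[N:4]1`? Read off the two sides, C7-N1 is the one new bond, and no bond breaks outright.

What happens along the rest of the chain? C3-C5 is a single bond on the left and rises to a double bond on the right. C7-C3 drops to a single bond, and C5-N4 drops to a single bond as well. N4-N1 is drawn as a double bond on both sides.

Which atoms take part? On the left, five atoms stand in an open row: the methylene carbon C7, then C3, then the diazo carbon C5, then N4 and N1. C7 and N1 are the two ends of that row, and the new bond joins them, so a ring closes. The ring on the right has five atoms: C5, C3, C7, N1 and N4.

What does each atom hold on the right? C5 is bonded to the isopropyl group, to C3 and to N4. C7 is a methylene group between C3 and N1, and N1 is bonded to C7 and N4. No hydrogen moves: C3 keeps its one hydrogen and C7 its two. The isopropyl group stays on C5 on both sides.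

What becomes of the formal charges? On the left, N4 bears a positive and N1 a negative formal charge; the right side, as drawn, bears none.

All of this belongs to one step, and one saddle point separates the two minima. How high is it?

Energies are electronic, at B3LYP-D3(BJ)/def2-SVP; the barrier is counted from the minimum at the reactant end of the path; each number in a solvent rests on single points at the gas-phase geometries and is set against the gas phase; 0.5 kcal/mol or less counts as about the same. The calculation gives this step a barrier of 24.0 kcal/mol in the gas phase.

For acetonitrile, the conductor-like model lowers the barrier by 0.5 kcal/mol; SMD lowers it by 0.9 kcal/mol: the first counts as about the same as in the gas phase. For toluene, the conductor-like model lowers the barrier by 0.2 kcal/mol; SMD lowers it by 0.6 kcal/mol: the first counts as about the same as in the gas phase. In the conductor-like model the barrier comes out about the same in acetonitrile and in toluene: 0.3 kcal/mol apart.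

The charges are IAO charges. The labelled atoms are C7, C3 and C5 of the carbon chain and N4 and N1 of the diazo group, and at them C7-N1 forms, C3-C5 rises to a double bond, and C7-C3 and C5-N4 drop to single bonds. At the transition state the labelled atoms bear 0.29 e less charge, signs aside, than at the reactant end of the path. In every 100 steps computed alike whose labelled atoms bear over 0.10 e less charge, signs aside, at the transition state, acetonitrile in the conductor-like model lowers the barrier in 31, raises it in 33 and leaves it about the same in 36: this step belongs to the 36 with about the same barrier; in SMD acetonitrile lowers this step's barrier.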